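`c1ccc([N-:5][N+:7]#[CH:8])cc1.C[C:6]#[C:4]c1ccco1>>C[c:6]1[n:5](-c2ccccc2)[n:7][cH:8][c:4]1-c1ccco1`

`c1ccc([N-:5][N+:7]#[CH:8])cc1.C[C:6]#[C:4]c1ccoc1>>C[c:6]1[n:5](-c2ccccc2)[n:7][cH:8][c:4]1-c1ccoc1`

The two reactions drawn here belong to one class: read from left to right, each is a 1,3-dipolar cycloaddition of a nitrile imine to an alkyne.

The single change between the two structures lies in the furan ring of the alkyne: the 2-furyl member has the ring attached through a carbon bonded to the ring oxygen, and the 3-furyl member through a carbon separated from that oxygen by one ring carbon. Both members share the nitrile imine. In this molecule a phenyl ring stands on N5, which bears a formal negative charge; N5 is singly bonded to N7, which bears a formal positive charge; and N7 is triply bonded to C8, which carries one hydrogen. Each alkyne has a triple bond between C4 and C6, with a methyl group on C6 and the furan ring on C4. Two bonds form, C8-C4 and N5-C6, and no bond is drawn as breaking. These new bonds close a ring of five atoms: N5, N7, C8, C4 and C6. C8-N7 and C4-C6, drawn triple in the reactants, become bonds of this ring. The varied group therefore sits directly on C4, an atom that gains a bond, while the furan ring itself has no bond that forms or breaks. Each product is a pyrazole with the phenyl ring on N5, the methyl group on C6, hydrogen on C8 and the furan ring on C4, attached through the same ring carbon as in its alkyne.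

Both levels are asked on one set of geometries, optimised at B3LYP-D3(BJ)/def2-SVP; the numbers compared are electronic energies in the gas phase; the zero of both barriers is the separated molecules; which barrier is the lower is said only for gaps over 1.0 kcal/mol. The 2-furyl member comes to a barrier of 4.5 kcal/mol at B3LYP-D3(BJ)/def2-SVP, the 3-furyl member to one of 7.4 kcal/mol, a gap of 2.9 kcal/mol with the 2-furyl member as the lower. The 2-furyl member's barrier stands at 8.0 kcal/mol and the 3-furyl member's at 10.4 kcal/mol at ωB97M-V/def2-TZVP; the 2-furyl member's is the lower by 2.4 kcal/mol. The change from B3LYP-D3(BJ)/def2-SVP to ωB97M-V/def2-TZVP moves the 2-furyl member's barrier by +3.5 kcal/mol and the 3-furyl member's by +3.0 kcal/mol: the gap (the 3-furyl member's barrier less the 2-furyl member's) goes from +2.9 kcal/mol to +2.4 kcal/mol and so moves by 0.5 kcal/mol. Over 35 counted pairs, made of 56 reactions of this class, by size, the median move is 3.5 kcal/mol for a barrier and 0.3 kcal/mol for a gap, and eight gaps of ten move by 0.9 kcal/mol or less; counted over the 20 pairs whose gap is called at B3LYP-D3(BJ)/def2-SVP: the same order at ωB97M-V/def2-TZVP in 17, the other order in none, too close to call in 3; this pair is among those counted. Turning to a further pair of the class, the estimate of the gap at ωB97M-V/def2-TZVP is the gap at B3LYP-D3(BJ)/def2-SVP, to within 0.9 kcal/mol in eight cases of ten; the barriers themselves move at least twice as far: 3.5 kcal/mol in the median against 0.3 kcal/mol; none of these numbers says how accurate either level is. The gap of this pair moves by 0.5 kcal/mol, which lies within the 0.9 kcal/mol of eight in ten; the pair's order holds: the 2-furyl member has the lower barrier at B3LYP-D3(BJ)/def2-SVP and at ωB97M-V/def2-TZVP.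

How often such an estimate holds was counted on some computed cases of the class; for further cases it may hold less often.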